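Start with the drawing and with what sits on the reacting atoms: `C[Se@:9](=[O:4])[CH2:7][CH2:3]c1cccc(F)c1>>C[Se:9][OH:4].Fc1cccc([CH:3]=[CH2:7])c1`. As drawn, from left to right, this step is a selenoxide syn elimination.

What do you see at selenium? Se9 carries a methyl group and a doubly bonded oxygen, O4, and it is drawn as a stereocentre with a defined configuration. What hangs on Se9 beyond that? A chain of two carbons: C7 is a methylene group bonded to selenium, and C3 is a second methylene group, bearing H3 and a benzene ring. That ring has a fluorine atom meta to the chain.

What stands on the right? Two molecules. One is a small selenium compound, with a methyl group on Se9, a single bond from Se9 to O4, and the former H3 on O4. The other is a fluorostyrene, whose vinyl group is made of C3 and C7, with C3 the carbon on the ring and C7 the methylene end.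

Which bond is new? H3-O4 forms. Which bonds are gone? H3-C3 breaks, and C7-Se9 breaks. Between the two carbons, C3-C7 rises to a double bond. And what becomes of the stereocentre? Se9 has two bonds on the right, and the stereocentre is gone.

The geometries, the harmonic frequencies and the energies all come from one level, B3LYP-D3(BJ)/def2-SVP in the gas phase; for both reaction energies the reactant side's energy is taken off the product side's: a difference between the separate, relaxed molecules of the two sides; the class is one in which one molecule becomes two. The electronic reaction energy of this step, 1.6 kcal/mol, becomes -0.7 kcal/mol with zero-point energy: the correction amounts to -2.3 kcal/mol. Every vibration keeps some energy even at absolute zero, its zero-point energy; two molecules made from one have fewer vibrations together than the one had. Over all 8,144 computed steps in which one molecule becomes two, whatever their class, none larger than 24 non-hydrogen atoms, -3.8 kcal/mol is the median correction, and from -5.0 kcal/mol to -2.4 kcal/mol lie four in five; for any such step of a class not counted here: take 3.8 kcal/mol off its electronic reaction energy; margin 1.4 kcal/mol. Set apart as this class, 106 counted steps show a median correction of -2.3 kcal/mol, with -2.7 kcal/mol to -1.9 kcal/mol for four in five; the step told here stands inside that range. For a further step of the class: take 2.3 kcal/mol off its electronic reaction energy to obtain the one with zero-point energy; margin 0.4 kcal/mol, that range's farthest reach from its median; both margins are on the correction between the two kinds of energy, neither on the level's own error. For this step the coarser estimate is -2.2 kcal/mol, the computed value -0.7 kcal/mol: 1.5 kcal/mol away, outside the coarser rule's margin of 1.4 kcal/mol. With the class's median, 1.6 kcal/mol less 2.3 kcal/mol, the estimate for this step, -0.7 kcal/mol, meets the computed value to the tenth; the nearer estimate is the class's.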